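Two bonds have to be made in `O=[C:8]=[C:6](F)F.C[C:3]#[C:7]C#N>>C[C:3]1=[C:7](C#N)[C:8](=O)[C:6]1(F)F`: C6-C3 and C8-C7. Along with them, C6-C8 drops to a single bond and C7-C3 goes from a triple bond to a double bond. As drawn, from left to right, this step is a [2+2] cycloaddition of a ketene with an alkyne to a cyclobutenone. Partner A is `O=[C:8]=[C:6](F)F`, which bears C6 and C8, and partner B is `C[C:3]#[C:7]C#N`, which bears C3 and C7. On partner A, C6 carries two fluorines and C8 carries the oxygen. On partner B, C3 carries a methyl group and C7 carries the cyano group. The product is a four-membered ring holding a ketone, with the two fluorines on the ring carbon next to the carbonyl, and the methyl and cyano groups sit on the ring's double bond.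

As a synthetic chemist I want to know a few things from that drawing. Do both new bonds grow in one stage, or does one wait for the other? Which has come further at the saddle point, and which partner hands electrons to the other? How high is the climb, and where does it end?

The saddle point has a single imaginary frequency of 361i cm-1. Between the partners, C8-C7 at the transition state, 1.92 Å, is shorter than C6-C3, 2.71 Å. Bond orders come next, and the charges are IAO charges and the bond orders are of Wiberg's kind, in the IAO basis, at B3LYP-D3(BJ)/def2-SVP. The new bonds show C8-C7 with a bond order of 0.37 at the transition state and C6-C3 with a bond order of 0.12. How far has each come on its way to a finished bond? C8-C7 stands at 38% of its change in bond order, while C6-C3 stands at 13% of its change in bond order. On average the two forming bonds stand at 25% of their change in bond order, and the saddle point is early. What is moving in the imaginary mode? Of the stretching of the two forming bonds in the imaginary mode, C8-C7 makes up 96%. And the sequence along the whole path? Along the path C8-C7 changes before C6-C3, and along the path the bonds change in one stage.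

Which partner gives electrons? Partner B has given up 0.16 e of charge at the transition state, and partner A has taken up 0.16 e of charge at the transition state. C8 carries 0.34 e on C8 at the reactant end of the path and then 0.27 e on C8 at the transition state. C3 carries 0.05 e on C3 at the reactant end of the path and then 0.13 e on C3 at the transition state.

Now the height of the climb. The setting, unless another is named: enthalpy, ωB97M-V/def2-TZVP//B3LYP-D3(BJ)/def2-SVP, the gas phase, with a barrier measured from the complex of the two partners. The calculation gives a barrier that comes to 14.7 kcal/mol in enthalpy above the complex of the two partners at ωB97M-V/def2-TZVP//B3LYP-D3(BJ)/def2-SVP in the gas phase. What does it cost, in electronic energy, to bend each partner into shape? The electronic distortion energy of partner A at B3LYP-D3(BJ)/def2-SVP in the gas phase, 15.5 kcal/mol, is larger than that of partner B, 5.3 kcal/mol. In the balance for the saddle point, the 15.5 kcal/mol of electronic energy to distort partner A, the 5.3 kcal/mol of electronic energy to distort partner B and the electronic interaction energy of -11.3 kcal/mol between them add up to the barrier of 9.5 kcal/mol in electronic energy above the separated molecules at B3LYP-D3(BJ)/def2-SVP in the gas phase. And where does the step end? The path closes with a reaction energy that comes to -66.7 kcal/mol in enthalpy between the minima at the two ends of the path at ωB97M-V/def2-TZVP//B3LYP-D3(BJ)/def2-SVP in the gas phase.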